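Notes to self: the ring of atoms in which the bonds change has four members at the saddle point, and the reaction as drawn is `NOC(=O)[CH2:9][O:8][CH:4]=O>>NOC(=O)[CH:9]=[O:8].O=[CH2:4]`. The steps of one class all share one pattern of changing bonds between the same elements; in this step a carbon-hydrogen bond forms, a carbon-hydrogen bond breaks, a carbon-oxygen bond breaks and a carbon-oxygen single bond becomes a double bond; the members are steps that start from one molecule, taken from two public data sets and computed anew. Of a structure only the changing bonds, and which of them have an atom in common, decide on membership; 9 non-hydrogen atoms is the largest member's size.

The reactant is an open chain with two carbonyl groups. At one end an amino group is bonded to an oxygen, and that oxygen is bonded to a carbonyl carbon. This carbonyl carbon is bonded to C9, a methylene carbon carrying H9 and a second hydrogen. C9 is also bonded to O8, a single-bonded oxygen that links on to C4. C4 is a formyl carbon: it bears one hydrogen of its own and a double bond to oxygen. In the drawing, H9 reaches C4 only through C9 and O8. C9-H9 breaks, C4-H9 forms, C4-O8 breaks, and C9-O8 rises to a double bond. One molecule gives two. The fragment holding C9 has a new aldehyde group: C9 now bears a double bond to O8, its second hydrogen and the neighbouring carbonyl carbon. The other fragment is formaldehyde, with C4 bearing the former H9, its own hydrogen and the double bond to oxygen.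

B3LYP-D3(BJ)/def2-SVP, gas phase, for energies, geometries and harmonic frequencies alike; in this class one molecule passes through the saddle point, and both barriers count from the minimum at the reactant end of the path. No vibration is ever at rest; what all of them keep at absolute zero is the zero-point energy, and its change enters the barrier. This step's barrier goes from 77.7 kcal/mol in electronic energy to 73.2 kcal/mol with zero-point energy: by -4.5 kcal/mol. In the 63 steps counted for this class the median correction is -4.3 kcal/mol, four in five from -5.5 kcal/mol to -3.4 kcal/mol; this step's correction lies inside that range. An estimate for a further step of the class: its electronic barrier with 4.3 kcal/mol taken off, give or take 1.2 kcal/mol; at least four counted steps in five bear that out. The rule's answer for this step is 73.4 kcal/mol, the calculated barrier 73.2 kcal/mol; they part by 0.2 kcal/mol: inside the margin.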